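`C[CH:7](C)[NH:4][C:2](N)=O`

Which bonds have to be made and broken among H7, C2, N4 and C7 when you read `C[CH:7](C)[NH:4][C:2](N)=O>>C[C:7](C)=[NH:4].N[CH:2]=O`? This step is classed by the bonds that change in it: a carbon-hydrogen bond forms, a carbon-hydrogen bond breaks, a carbon-nitrogen bond breaks and a carbon-nitrogen single bond becomes a double bond; the other members are steps that start from one molecule, taken from two public data sets and computed anew, that share this pattern. Of a structure only the changing bonds, and which of them have an atom in common, decide on membership; 10 non-hydrogen atoms is the largest member's size.

What do you have on the left? One molecule, a urea carrying an isopropyl group on one nitrogen, `C[CH:7](C)[NH:4][C:2](N)=O`. C2 is the carbonyl carbon: it has its double bond to oxygen, an unsubstituted amino group and a single bond to N4. N4 is the second urea nitrogen; it bears one hydrogen and links C2 to C7. And C7? That is the central carbon of the isopropyl group, and its four neighbours are two methyl groups, H7 and N4. Look at where H7 stands: it is bonded to C7, and C7 reaches C2 through N4. Now name the changes, one label at a time. C2-H7 forms. C7-H7 breaks. N4-C2 breaks. C7-N4 rises to a double bond. What shape do the reacting atoms take at the saddle point? There, C7, N4, C2 and H7 form a ring of four atoms. What is new on the right? Two molecules stand where there was one: the imine of acetone, `C[C:7](C)=[NH:4]`, whose N4 bears one hydrogen and a double bond to C7, and formamide, `N[CH:2]=O`, whose C2 now bears the former H7 beside the oxygen and the amino group.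

B3LYP-D3(BJ)/def2-SVP for energies, geometries and harmonic frequencies alike, an ideal gas at 298.15 K and 1 atm; in this class one molecule passes through the saddle point, and barriers count from the minimum at the reactant end of the path. A Gibbs free energy of activation adds to the electronic barrier the changes in zero-point energy, thermal enthalpy and, times minus the temperature, entropy. For this step the calculation gives 90.9 kcal/mol in electronic energy and 88.2 kcal/mol in free energy: its correction is -2.7 kcal/mol. 83 steps of the class are counted: their median correction is -3.5 kcal/mol, and four of five run from -5.1 kcal/mol to -2.4 kcal/mol; this step's correction lies inside that range. An estimate for a further step of the class: its electronic barrier with 3.5 kcal/mol taken off, give or take 1.6 kcal/mol; at least four counted steps in five bear that out. Tried on this step: 90.9 kcal/mol with 3.5 kcal/mol taken off comes to 87.4 kcal/mol; the calculation gives 88.2 kcal/mol: 0.8 kcal/mol off, inside the margin.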